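`C[CH:7]=[N+:2]=[N-:4].CC(=O)c1ccc(C[C:8]#[CH:1])cc1`

A ring of five atoms, C7, N2, N4, C8 and C1, is where the bonds change at the saddle point of `C[CH:7]=[N+:2]=[N-:4].CC(=O)c1ccc(C[C:8]#[CH:1])cc1>>CC(=O)c1ccc(C[C:8]2=[CH:1][C@H:7](C)[N:2]=[N:4]2)cc1`. As drawn, from left to right, this step is a 1,3-dipolar cycloaddition of a diazo compound to an alkyne.

Two molecules stand on the left. In `C[CH:7]=[N+:2]=[N-:4]`, C7 carries a methyl group and a hydrogen and is joined to N2, which bears a formal positive charge; N4, at the end of the chain, bears a formal negative charge. In `[CH:1]#[C:8]Cc1ccc(C(C)=O)cc1`, the triple bond C1-C8 has a hydrogen on C1, while C8 carries a methylene group attached to a benzene ring with an acetyl group in the para position. Reading across the arrow, two bonds form: C7-C1 and N4-C8. C7-N2 drops to a single bond, and C1-C8, triple on the left, is a double bond on the right. The product `CC(=O)c1ccc(C[C:8]2=[CH:1][C@H:7](C)[N:2]=[N:4]2)cc1` holds a ring of five atoms as drawn, with N2 and N4 doubly bonded to each other, and no formal charge remains.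

The saddle point and the minima on both sides were optimised at B3LYP-D3(BJ)/def2-SVP, and each other level named here is a single point on those structures. How high is the barrier for this step, what do the other levels give for the same structures, and how far does each value lie from the first?

The level is B3LYP-D3(BJ)/def2-SVP in the gas phase, the energies are given in electronic energy and a barrier is counted from the complex of the two partners, unless something else is named. The starting value is an 18.6 kcal/mol barrier in electronic energy above the complex of the two partners at B3LYP-D3(BJ)/def2-SVP in the gas phase. The next single point yields a 19.1 kcal/mol barrier in electronic energy above the complex of the two partners at B3LYP-D3(BJ)/def2-TZVP//B3LYP-D3(BJ)/def2-SVP in the gas phase. A third entry is a 20.3 kcal/mol barrier in electronic energy above the complex of the two partners at M06-2X/6-31G(d)//B3LYP-D3(BJ)/def2-SVP in the gas phase. Beside it stands a 21.1 kcal/mol barrier in electronic energy above the complex of the two partners at M06-2X/6-311+G(d,p)//B3LYP-D3(BJ)/def2-SVP in the gas phase. Another single point yields a 21.7 kcal/mol barrier in electronic energy above the complex of the two partners at ωB97X-D/6-311+G(d,p)//B3LYP-D3(BJ)/def2-SVP in the gas phase. The last entry is a 22.3 kcal/mol barrier in electronic energy above the complex of the two partners at ωB97X-D/def2-TZVP//B3LYP-D3(BJ)/def2-SVP in the gas phase.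

Now the two ends of the path, taken in the same sequence. The step starts from a reaction energy of -49.8 kcal/mol in electronic energy between the minima at the two ends of the path at B3LYP-D3(BJ)/def2-SVP in the gas phase. The next single point yields a reaction energy of -46.3 kcal/mol in electronic energy between the minima at the two ends of the path at B3LYP-D3(BJ)/def2-TZVP//B3LYP-D3(BJ)/def2-SVP in the gas phase. A third entry is a reaction energy of -55.1 kcal/mol in electronic energy between the minima at the two ends of the path at M06-2X/6-31G(d)//B3LYP-D3(BJ)/def2-SVP in the gas phase. Beside it stands a reaction energy of -50.1 kcal/mol in electronic energy between the minima at the two ends of the path at M06-2X/6-311+G(d,p)//B3LYP-D3(BJ)/def2-SVP in the gas phase. Another single point yields a reaction energy of -53.3 kcal/mol in electronic energy between the minima at the two ends of the path at ωB97X-D/6-311+G(d,p)//B3LYP-D3(BJ)/def2-SVP in the gas phase. The last entry is a reaction energy of -52.3 kcal/mol in electronic energy between the minima at the two ends of the path at ωB97X-D/def2-TZVP//B3LYP-D3(BJ)/def2-SVP in the gas phase.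

How far, then, does each single point stand from the barrier at the level of the geometry? Taking the levels in the same sequence, set against B3LYP-D3(BJ)/def2-SVP, B3LYP-D3(BJ)/def2-TZVP//B3LYP-D3(BJ)/def2-SVP moves the barrier, counted from the complex of the two partners, by 0.5 kcal/mol: the two values count as about the same; both barriers are in electronic energy in the gas phase. Next, set against B3LYP-D3(BJ)/def2-SVP, M06-2X/6-31G(d)//B3LYP-D3(BJ)/def2-SVP raises the barrier, counted from the complex of the two partners, by 1.7 kcal/mol; both barriers are in electronic energy in the gas phase. Then, set against B3LYP-D3(BJ)/def2-SVP, M06-2X/6-311+G(d,p)//B3LYP-D3(BJ)/def2-SVP raises the barrier, counted from the complex of the two partners, by 2.5 kcal/mol; both barriers are in electronic energy in the gas phase. The fourth single point comes next: set against B3LYP-D3(BJ)/def2-SVP, ωB97X-D/6-311+G(d,p)//B3LYP-D3(BJ)/def2-SVP raises the barrier, counted from the complex of the two partners, by 3.1 kcal/mol; both barriers are in electronic energy in the gas phase. Finally, set against B3LYP-D3(BJ)/def2-SVP, ωB97X-D/def2-TZVP//B3LYP-D3(BJ)/def2-SVP raises the barrier, counted from the complex of the two partners, by 3.7 kcal/mol; both barriers are in electronic energy in the gas phase.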